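Let us start with what is on the board: `CC(C)O[C:8](=[O:10])[CH:1]=[C:5]=[O:2].C[C:6]#[CH:9]>>CC(C)O[c:8]1[o:10][c:6](C)[cH:9][c:5](=[O:2])[cH:1]1`. On the left stands `CC(C)O[C:8](=[O:10])[CH:1]=[C:5]=[O:2]`. Its ester carbon C8 carries the carbonyl oxygen O10 and is joined to C1, and C1 is joined to C5, the ketene carbon that carries O2. Its partner here is `[CH:9]#[C:6]C`, with a methyl group on C6 and a hydrogen on C9. The second member swaps that partner for `[CH:9]#[C:6]OC`, with a methoxy group on C6. Everything else stays as drawn. Two bonds form. O10-C6 joins the carbonyl oxygen to the substituted end of the triple bond, and C5-C9 joins the ketene carbon to the end that carries hydrogen. The group we vary sits directly on C6, an atom that gains a bond.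

What would one expect from these structures alone? The forecaster reasoned that the barrier would depend on how easily the alkyne could push electron density from C9 into C5 as positive charge gathered on C6. A lone pair on the methoxy oxygen should stabilise that charge, and a methyl group should offer only weak donation. The forecaster expected the methoxy member to have the lower barrier and guessed a size for the gap.

Unless something else is named, an energy here is an electronic energy at ωB97M-V/def2-TZVP on geometries from B3LYP-D3(BJ)/def2-SVP in the gas phase, and a barrier is counted from the separated molecules. The blind forecast that the methoxy member would have the lower barrier holds: the barrier in electronic energy above the separated molecules at ωB97M-V/def2-TZVP//B3LYP-D3(BJ)/def2-SVP in the gas phase for the methyl member, 22.6 kcal/mol, is higher than that for the methoxy member, 11.3 kcal/mol. As for the size of the gap, the blind forecast of 6.0 kcal/mol for the gap by which the methoxy member would lie below the other, both barriers taken in electronic energy above the separated molecules at ωB97M-V/def2-TZVP//B3LYP-D3(BJ)/def2-SVP in the gas phase, came out 5.3 kcal/mol too small. In the calculation, the barrier in electronic energy above the separated molecules at ωB97M-V/def2-TZVP//B3LYP-D3(BJ)/def2-SVP in the gas phase of the methoxy member lies 11.3 kcal/mol below that of the methyl member.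

Now we look at each transition state, taking the new bonds one at a time. We begin at C6, where the varied group sits. O10-C6 at the transition state of the methoxy member, 2.69 Å, is longer than that bond at the transition state of the methyl member, 2.35 Å. The other new bond is C5-C9, and C5-C9 at the transition state of the methoxy member, 2.03 Å, is longer than that bond at the transition state of the methyl member, 1.93 Å.

How far has each bond come? By bond order is meant the Wiberg bond order in the IAO basis, at B3LYP-D3(BJ)/def2-SVP. At the transition state of the methyl member, O10-C6 is less advanced than C5-C9, and at the transition state of the methoxy member, O10-C6 is less advanced than C5-C9. Taking the pair of new bonds as one, the mean share of their change in bond order that the two forming bonds have made at the transition state of the methoxy member, 17%, is smaller than that at the transition state of the methyl member, 26%. How evenly do they change? The synchronicity at the transition state of the methyl member, 0.42, is larger than that at the transition state of the methoxy member, 0.11. Where on the path do these saddle points stand? The transition state is early in both members.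

Where does each step end? The reaction energy in electronic energy between the separate, relaxed molecules of the two sides at ωB97M-V/def2-TZVP//B3LYP-D3(BJ)/def2-SVP in the gas phase for the methoxy member, -55.7 kcal/mol, is lower than that for the methyl member, -44.2 kcal/mol. For the same two transition states, the barrier in electronic energy above the separated molecules at B3LYP-D3(BJ)/def2-SVP in the gas phase for the methyl member, 14.8 kcal/mol, is higher than that for the methoxy member, 4.3 kcal/mol.

Does the C5-C9 distance at the transition state go along with the barrier in this pair?

In this pair the lower barrier in electronic energy above the separated molecules at ωB97M-V/def2-TZVP//B3LYP-D3(BJ)/def2-SVP in the gas phase goes with the longer C5-C9 distance at the transition state.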